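`O=C(O)c1ccc2c(c1)n(CC(=O)N1CCC(N3CCCC3)CC1)c(-c1ccoc1)[c:3]2[CH:6]1[CH2:1][CH2:4][CH2:7][CH2:5][CH2:2]1`

The cyclohexane ring C5-C2-C6-C1-C4-C7 is the part that moves, and it hangs from the indole core of this molecule: `O=C(O)c1ccc2c(c1)n(CC(=O)N1CCC(N3CCCC3)CC1)c(-c1ccoc1)[c:3]2[CH:6]1[CH2:1][CH2:4][CH2:7][CH2:5][CH2:2]1`. The step is a cyclohexane ring leaving its chair. C6 is the one ring atom with a substituent, and its bond to C3 ties the ring to the pyrrole part of the indole. C1 and C2 flank C6, C4 and C5 follow them, and C7 sits opposite C6; all of these are plain methylene groups. On the indole, the carbon bonded to C3 bears a furan ring. The indole nitrogen next to that carbon carries a methylene and an amide carbonyl, which lead to a piperidine with a pyrrolidine on its far carbon. A carboxylic acid sits on the benzene ring, away from the cyclohexane.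

The drawing leaves the ring's shape open. Does the bond from C6 to C3 point axial or equatorial in the chair? What shape does the ring take at the end of the step? How far does its pucker change along the way? How much energy does the crossing cost, and how much of it remains at the end?

In the chair, C3 on C6 is equatorial. From the chair the ring goes over to a twist-boat. The ring's puckering amplitude goes from 0.57 Å in the chair to 0.58 Å at the transition state and to 0.79 Å in the twist-boat. The step stops short of the other chair, which was not computed.

Energies are electronic, for the gas phase, and a barrier counts from the starting minimum; a free energy is named as such. Behind the numbers is a neural network potential, OrbMol v2, built to match ωB97M-V/def2-TZVPD; only one starting conformer was followed. The path crosses a saddle point 10.9 kcal/mol above the start in electronic energy. The same crossing carries a barrier of 10.8 kcal/mol in free energy (298 K, Grimme's low modes). The step ends 5.7 kcal/mol above where it began in electronic energy. Counted in free energy, end minus start is 5.5 kcal/mol. From the twist-boat the ring faces a barrier of 5.2 kcal/mol in electronic energy for the way back.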